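How high is the barrier of the step below, and how does the quoted number depend on the level of theory?

In the reaction `CS(=O)(=O)[C:7]([CH:4]=[CH2:1])=[CH2:8].CC/[CH:2]=[N:5]/C>>CC[C@@H:2]1[CH2:1][CH:4]=[C:7](S(C)(=O)=O)[CH2:8][N:5]1C`, the methylsulfonyl group sits on C7, an inner carbon of the diene, directly next to the methylene end C8. On its other side C7 is joined to C4, which carries the second methylene end, C1. In the other reactant, C2 carries the ethyl group and a hydrogen, and N5 carries the methyl group.

As drawn, from left to right, this step is a hetero-Diels-Alder reaction of a diene with a heterodienophile.

C1-C2 forms and C8-N5 forms, so the two ends of the diene are joined to the two ends of the carbon-nitrogen double bond, and a ring of six atoms closes in the product `CC[C@@H:2]1[CH2:1][CH:4]=[C:7](S(C)(=O)=O)[CH2:8][N:5]1C`. C4-C7 rises to a double bond, C1-C4 and C7-C8 each drop to a single bond, and C2-N5 drops to a single bond as well. In the product the methylsulfonyl group stays on C7, now a ring carbon, and the ethyl group stays on C2, next to N5. The saddle point between these structures is the exo one, with the ethyl group as the reference group, and its reacting atoms form a ring of six atoms.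

How high does that saddle point lie? Which number does it take when the structures stay and the method for the energy changes? And where does the step end up?

What follows is electronic energy at ωB97M-V/def2-TZVP on geometries from B3LYP-D3(BJ)/def2-SVP in the gas phase, with each barrier counted from the separated molecules, wherever nothing else is named. The exo saddle point has a barrier of 12.8 kcal/mol above the separated molecules, in electronic energy at ωB97M-V/def2-TZVP//B3LYP-D3(BJ)/def2-SVP in the gas phase.

Now the same structures go through the other methods. On the geometries optimised at B3LYP-D3(BJ)/def2-SVP, the saddle point's and those of the minima on both sides, the barrier in electronic energy above the separated molecules in the gas phase comes to 6.7 kcal/mol at B3LYP-D3(BJ)/def2-SVP, 9.7 kcal/mol at M06-2X/6-31G(d), 4.9 kcal/mol at PBE0-D3(BJ)/def2-SVP, 9.0 kcal/mol at PBE0-D3(BJ)/def2-TZVP and 12.8 kcal/mol at ωB97M-V/def2-TZVP.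

What is the shift of each one from the method that supplied the geometries? With B3LYP-D3(BJ)/def2-SVP as the reference, M06-2X/6-31G(d)//B3LYP-D3(BJ)/def2-SVP gives a barrier, counted from the separated molecules, that is 3.0 kcal/mol higher, in electronic energy in the gas phase. Then, with B3LYP-D3(BJ)/def2-SVP as the reference, PBE0-D3(BJ)/def2-SVP//B3LYP-D3(BJ)/def2-SVP gives a barrier, counted from the separated molecules, that is 1.8 kcal/mol lower, in electronic energy in the gas phase. Then again, with B3LYP-D3(BJ)/def2-SVP as the reference, PBE0-D3(BJ)/def2-TZVP//B3LYP-D3(BJ)/def2-SVP gives a barrier, counted from the separated molecules, that is 2.3 kcal/mol higher, in electronic energy in the gas phase.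

Where does the step lead? The path ends with a reaction energy that comes to -31.5 kcal/mol between the minima at the two ends of the path, in electronic energy at ωB97M-V/def2-TZVP//B3LYP-D3(BJ)/def2-SVP in the gas phase. The calculation also finds a reaction energy that comes to -28.7 kcal/mol between the minima at the two ends of the path, in electronic energy at B3LYP-D3(BJ)/def2-SVP in the gas phase.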